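Which bonds change in the step `O=[C:1]=[CH:3]/[CH:9]=[C:2](/c1ccco1)[CH:4]=[CH2:8]>>O=[C:1]1[CH2:8][CH:4]=[C:2](c2ccco2)[CH:9]=[CH:3]1`, and what correction separates the two values of its barrier?

As drawn, from left to right, this step is a six-electron ring closure of a dienylketene to a cyclohexa-2,4-dienone.

The bond to be made is C1-C8. The three double bonds of the open chain, C1-C3, C9-C2 and C4-C8, are the ones to be cut back: each drops to a single bond. C3-C9 and C2-C4, drawn single in the reactant, each rise to a double bond. No bond is broken outright, and every hydrogen stays on its carbon.

The reactant is an open chain of six carbons, joined in the sequence C1, C3, C9, C2, C4, C8, and double and single bonds alternate along it as drawn. C1 is the ketene carbon: it bears no hydrogen, carries the oxygen by a double bond and is doubly bonded to C3 as well. C3 and C9 each carry one hydrogen. C2 carries no hydrogen; its substituent is the furan ring, attached through the ring carbon next to the ring oxygen. C4 carries one hydrogen, and C8 is the methylene end of the vinyl group, with two hydrogens. The furan ring and its bond to C2 stand outside the list of changing bonds, and the bond from C1 to oxygen is a double bond on both sides of the arrow.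

C1 and C8 are the two ends of the chain, so a ring closes. What is new in the product is a six-membered carbocycle closed by C1-C8: a ring ketone at C1, a ring methylene at C8 beside it, and the furan ring now on a ring carbon, C2.

Counted from the minimum at the reactant end of the path; in this class one molecule passes through the saddle point; all at B3LYP-D3(BJ)/def2-SVP, geometries and harmonic frequencies too, as an ideal gas at 298.15 K and 1 atm. Added here are the changes in zero-point energy and thermal enthalpy and the entropy term, which is minus the temperature times the change in entropy. A correction of +1.2 kcal/mol leads from 7.0 kcal/mol in electronic energy to 8.2 kcal/mol in free energy. The entropy term alone comes to +2.0 kcal/mol: a single molecule keeps its translation and nearly all its rotation on the way to the saddle point. 53 reactions counted for the class: a median correction of +1.0 kcal/mol, four in five between +0.6 kcal/mol and +1.2 kcal/mol; here it lies at the upper end of that range. For a further reaction of the class: its electronic barrier plus 1.0 kcal/mol, margin 0.4 kcal/mol: enough in at least four of five counted reactions. This reaction's own sum, 8.0 kcal/mol, misses the computed 8.2 kcal/mol by 0.2 kcal/mol: inside the margin.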